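`N#CC[N:7]=[N+:3]=[N-:8].OC[C:9]#[CH:5]`

N7-C5 and N8-C9: those are the two bonds you have to find in this reaction, `N#CC[N:7]=[N+:3]=[N-:8].OC[C:9]#[CH:5]>>N#CC[n:7]1[n:3][n:8][c:9](CO)[cH:5]1`. As drawn, from left to right, this step is a 1,3-dipolar cycloaddition of an azide to an alkyne. What stands on the left? You have an organic azide, a chain of three nitrogens, N7, N3 and N8, with the formal plus charge on the central N3 and the formal minus charge on the terminal N8. N7 carries a methylene group, and that methylene carries a cyano group. The second molecule is propargyl alcohol, a terminal alkyne with the triple bond C5-C9. C5 carries one hydrogen, and C9 carries a hydroxymethyl group. And on the right? One molecule, a triazole, with a ring of five atoms in the sequence N7, N3, N8, C9, C5 and no formal charges. Which end of the azide meets which end of the alkyne? N7, the nitrogen with the substituent, forms the new bond to C5, the carbon with the hydrogen; the terminal N8 forms the new bond to C9, the carbon with the hydroxymethyl group. Which bonds are gone? None of the drawn links breaks. C5-C9 is a triple bond on the left and a ring bond on the right, and N7-N3 and N3-N8, the double bonds of the azide, are ring bonds on the right as well.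

Only the level of the energy changes: the geometries are those of B3LYP-D3(BJ)/def2-SVP; a reaction energy is the difference between the separate, relaxed molecules of the two sides; all energies are electronic energies in the gas phase. For this step the calculation gives a reaction energy of -72.2 kcal/mol at M06-2X/def2-TZVP and of -75.2 kcal/mol at ωB97M-V/def2-TZVP, a shift of -3.0 kcal/mol. In this class, with 427 steps counted, the same change of level shifts the reaction energy by -3.5 kcal/mol in the median, by -4.5 kcal/mol to -3.1 kcal/mol in eight of ten; this step is among those counted and lies over that span. As to a further step of the class, its reaction energy at M06-2X/def2-TZVP less 3.5 kcal/mol stands for the one at ωB97M-V/def2-TZVP, give or take 1.0 kcal/mol (how far the span above reaches from its median); what the margin covers is the shift's spread among the counted steps, not the error of either level. On this step: -72.2 kcal/mol less 3.5 kcal/mol gives -75.7 kcal/mol; at ωB97M-V/def2-TZVP the calculation gives -75.2 kcal/mol; the difference, 0.5 kcal/mol, is inside the margin; since the margin is the span's longer side, a step beyond the end nearer the median can still lie inside it.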